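In `C=[C:5](N)[C:4](C)(C(O)[CH:2]=[O:7])[OH:8]>>C=[C:5](N)[CH:2](C(O)[C:4](C)=[O:8])[OH:7]`, two bonds have to be made: C2-C5 and O7-H8. Two have to be broken: C4-C5 and O8-H8. The class of this step gathers steps that start from one molecule, drawn from two public data sets and recomputed alike, in each of which, as here, a carbon-carbon bond forms, a hydrogen-oxygen bond forms, a carbon-carbon bond breaks, a hydrogen-oxygen bond breaks, a carbon-oxygen single bond becomes a double bond and a carbon-oxygen double bond becomes a single bond. The class takes in which changing bonds share an atom and leaves out all else in a structure; in size the members go up to 10 non-hydrogen atoms.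

What is the starting molecule? The reactant `C=[C:5](N)[C:4](C)([OH:8])C(O)[CH:2]=[O:7]` is an open chain with an aldehyde at one end. C2 is the aldehyde carbon: it bears one hydrogen and is doubly bonded to O7. Its other neighbour is a carbon with a hydroxyl group of its own, and that carbon links C2 to C4.

What sits at the other reacting atoms? C4 is a carbon with four bonds to heavy atoms: to a methyl group, to O8, to C5 and to the linking carbon. O8 is a hydroxyl oxygen and carries H8. C5 belongs to a carbon-carbon double bond with a methylene end, and it also bears an amino group.

Which atoms change partners? C5 is the atom common to the two carbon-carbon bonds in play, and it passes from C4 to C2. H8 is the atom common to the two bonds to hydrogen, and it passes from O8 to O7. C4-O8 rises to a double bond. C2-O7 drops to a single bond. At the saddle point, the reacting atoms C5, C4, O8, H8, O7 and C2 form a ring of six atoms.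

What is new in the product? The product `C=[C:5](N)[CH:2]([OH:7])C(O)[C:4](C)=[O:8]` is a ketone with its carbonyl group at C4, and C2 now bears a hydroxyl group and the amino-substituted alkene carbon C5.

On geometries from B3LYP-D3(BJ)/def2-SVP throughout: electronic energies in the gas phase, with barriers from the minimum at the reactant end of the path.

The barrier of this step: 56.0 kcal/mol at B3LYP/def2-SVP; 55.4 kcal/mol at B3LYP-D3(BJ)/def2-SVP; the move, -0.6 kcal/mol. The 178 steps of its class computed alike show -0.9 kcal/mol in the median for that change, eight of ten between -1.9 kcal/mol and 0.0 kcal/mol: this step lies inside that span. A median move of -0.9 kcal/mol is less than the scatter around it: the allowance counts for more than the median; the barrier at B3LYP-D3(BJ)/def2-SVP of a next step computed alike is estimated by its barrier at B3LYP/def2-SVP with the class's median added, give or take 1.0 kcal/mol: eight of ten or more of the counted steps lay inside. Taken as it is, this step's barrier at B3LYP/def2-SVP misses the one at B3LYP-D3(BJ)/def2-SVP by 0.6 kcal/mol; the class's median added gives a sum of 55.1 kcal/mol, 0.3 kcal/mol away: within the allowance. This step is one of the 178 steps counted.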